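`O=c1o[cH:2][cH:8][cH:7][c:5]1F.c1ccc([C:6]#[CH:4])nc1>>O=C1O[C@H:2]2[CH:8]=[CH:7][C@:5]1(F)[CH:4]=[C:6]2c1ccccn1`

`O=c1o[cH:2][cH:8][cH:7][c:5]1F.C[Si](C)(C)[C:6]#[CH:4]>>C[Si](C)(C)[C:6]1=[CH:4][C@:5]2(F)C(=O)O[C@H:2]1[CH:8]=[CH:7]2`

Each of the two reactions drawn here, read from left to right, is a Diels-Alder reaction of a 2-pyrone with an alkyne.

Swap one group on the alkyne and the 2-pyridyl member turns into the trimethylsilyl member; everything else in the drawing stays the same. That group stands on C6, an atom that gains a new bond. In the 2-pyridyl member, C6 carries a pyridine ring through the ring carbon next to the nitrogen. In the trimethylsilyl member, C6 carries a silicon atom with three methyl groups. The other alkyne carbon, C4, carries a hydrogen in each case.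

The partner is the same molecule in each member: a fluorinated pyrone, a six-membered lactone ring. The ring oxygen is bonded to C2, and the carbonyl carbon is bonded to C5, which holds the fluorine. The diene runs C2, C8, C7, C5.

Two bonds form, C5-C4 and C2-C6, and no bond breaks as drawn. C8-C2 drops to a single bond, and so does C5-C7. C7-C8 rises to a double bond, and C4-C6 drops from a triple to a double bond.

Each product is a bridged bicyclic lactone with C2 and C5 as bridgeheads. Three two-atom bridges link them: the lactone oxygen with the carbonyl carbon, C7-C8, and C4-C6. The fluorine stands on C5, and the changed group stands on C6, bonded to bridgehead C2.

Electronic energy and the level B3LYP-D3(BJ)/def2-SVP hold for every barrier here; each structure is the one optimised in the gas phase, and the solvent model is laid on it by a single point; for either member a barrier is the height above the separated molecules; no lower barrier is named where the two lie within 1.0 kcal/mol.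

For the 2-pyridyl member the barrier in the gas phase is 13.5 kcal/mol, for the trimethylsilyl member it is 14.9 kcal/mol; the gap is 1.4 kcal/mol, and the lower barrier is the 2-pyridyl member's.

The 2-pyridyl member comes to a barrier of 15.3 kcal/mol in a conductor-like polarizable continuum model of toluene, the trimethylsilyl member to one of 15.7 kcal/mol: 0.4 kcal/mol apart, and so too close to call.

Between the gas phase and the conductor-like model of toluene the two barriers move by +1.8 kcal/mol (the 2-pyridyl member) and +0.8 kcal/mol (the trimethylsilyl member); the trimethylsilyl member's barrier less the 2-pyridyl member's makes a gap of +1.4 kcal/mol before the change and of +0.4 kcal/mol after, a move of 1.0 kcal/mol.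

For the 533 pairs counted in this class, which 315 reactions make up, barriers move by 0.7 kcal/mol in the median, gaps by 0.2 kcal/mol, each taken without its sign; in eight of ten pairs the gap moves by 0.5 kcal/mol at most; the order that is called in the gas phase, in 344 pairs, stands in the conductor-like model of toluene in 320, is turned round in none and is too close to call in 24; this pair is one of those counted.

When a further pair of the class is taken up, the gap in the gas phase carries over to the conductor-like model of toluene as it is, within 0.5 kcal/mol in eight cases of ten; the barriers themselves move at least twice as far: 0.7 kcal/mol in the median against 0.2 kcal/mol; none of these numbers says how accurate the continuum model is.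

This pair's own move of the gap, 1.0 kcal/mol, lies beyond the 0.5 kcal/mol of eight in ten; and the order that is called in the gas phase cannot be called in the conductor-like model of toluene.

How often such an estimate holds was counted on some computed cases of the class; for further cases it may hold less often.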